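`C[C:1]#[N+:4][O-:3].COC[C:2](C(=O)OC)=[CH2:5]`

Two bonds have to be made, C1-C2 and O3-C5, and nothing drawn is cut outright. The partners are `C[C:1]#[N+:4][O-:3]` and `COC[C:2](C(=O)OC)=[CH2:5]`, and the product is `COC[C@:2]1(C(=O)OC)[C:1](C)=[N:4][O:3][CH2:5]1`. Before trusting any story about how they join, it pays to list what the drawings alone establish.

In the partner that holds nitrogen, C1 carries a methyl group and is triply bonded to N4, which bears a formal positive charge; O3 hangs on N4 with a formal negative charge. In the alkene, C2 carries the methyl ester group and the methoxymethyl group, while C5 is a plain methylene end. In the product C1 is attached to C2 and O3 to C5, so a five-membered ring exists that contains C1, C2, C5, O3 and N4. C1-N4 drops to a double bond. C2-C5 drops to a single bond. C2 ends up bonded to four different carbon groups and is a stereocentre in the product as drawn.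

That much is bookkeeping. What remains open has to be asked, not assumed. Do the two new bonds change together or one after the other? Where on the path does the transition state lie? How high is the climb? Is there any resting place between the two ends?

To speak about how far a bond has come, a yardstick is needed: by bond order is meant the Wiberg bond order in the IAO basis. To speak about heights, a convention is needed as well: barriers are counted from the complex of the two partners; unless something else is named they are given in electronic energy, in the gas phase, at B3LYP-D3(BJ)/def2-SVP.

The thing to look at near the reactant end is the pair of gaps that must close, C1 to C2 and O3 to C5, and the energy there. In the calculation, 23% into the stretch of the path in which the bonds change, the electronic energy at B3LYP-D3(BJ)/def2-SVP in the gas phase stands at 13.2 kcal/mol above the complex of the two partners; C1-C2 is 2.48 Å long (bond order 0.10), O3-C5 is 2.28 Å long (0.16).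

What needs knowing next is where the top is. According to the computed path, the transition state comes at 42% of the stretch of the path in which the bonds change. How does that position rate against the progress of the bonds? Here judged by how far the bond changes have come, the transition state is early. At that saddle point the reacting atoms form a ring of five atoms, and the ester carbonyl group is s-trans to the reacting C2-C5 double bond.

Now the height itself. The path's own summit corresponds to a barrier of 16.5 kcal/mol in electronic energy above the complex of the two partners at B3LYP-D3(BJ)/def2-SVP in the gas phase. A sceptic wants a second opinion on the same geometry, and the single-point energy yields a barrier of 18.7 kcal/mol in electronic energy above the complex of the two partners at ωB97M-V/def2-TZVP//B3LYP-D3(BJ)/def2-SVP in the gas phase.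

Is there a pause on the way, an intermediate with only one of the two links in place? On that question, the path has a single stage.

Beyond the top, the same two distances are the ones to watch, along with the energy relative to the start. Toward the product end, 98% into the stretch of the path in which the bonds change, the electronic energy at B3LYP-D3(BJ)/def2-SVP in the gas phase stands at 21.4 kcal/mol below the complex of the two partners; C1-C2 is 1.64 Å long (bond order 0.88), O3-C5 is 1.53 Å long (0.89).

One question is still unanswered, the sequence of the two closures. Each bond has a midpoint of its own on the path: O3-C5 reaches half of its change at 53% of the stretch of the path in which the bonds change, and C1-C2 reaches half of its change at 58% of that stretch. As for the verdict on their order, along the path O3-C5 and C1-C2 change together.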